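Start with what is drawn. The reaction of the 4-pyridyl member is `CO[C:1](=[CH2:8])[O:2][CH2:9][C:3](c1ccncc1)=[CH2:6]>>CO[C:1]([CH2:8][CH2:6][C:3](c1ccncc1)=[CH2:9])=[O:2]`, and the isopropoxy member starts from `[CH2:6]=[C:3]([CH2:9][O:2][C:1](=[CH2:8])OC)OC(C)C`. In both, C1 carries a methoxy group and O2 and is double-bonded to C8. O2 is joined to C9, C9 is joined to C3, and C3 is double-bonded to C6. The one group that varies sits on C3, the atom between C6 and C9: 4-pyridyl in one member, isopropoxy in the other. C3 forms and breaks no bond of its own. C8-C6 forms at one neighbour of C3, and O2-C9 breaks at the other. In the same step C1-O2 and C9-C3 each rise to a double bond, while C8-C1 and C3-C6 each drop to a single bond.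

The forecaster reasoned that C8 would be strongly nucleophilic because of the two oxygens on C1. The forecaster thought the 4-pyridyl group would make C6 an electrophilic end. It reasoned that electron density pushed toward C6 would spread from C3 into the ring. The forecaster judged this pairing of ends to be matched. The forecaster expected C6 of the isopropoxy member to be a nucleophilic end as well, in a mismatched pairing with C8. It expected the oxygen lone pair to destabilize any charge on C3. The forecaster concluded that the 4-pyridyl member would have the lower barrier and put a size on the gap.

The setting, unless another is named: electronic energy, ωB97M-V/def2-TZVP//B3LYP-D3(BJ)/def2-SVP, the gas phase, with a barrier measured from the reactant at its lowest located minimum. The blind forecast that the 4-pyridyl member would have the lower barrier holds: the barrier in electronic energy above the reactant at its lowest located minimum at ωB97M-V/def2-TZVP//B3LYP-D3(BJ)/def2-SVP in the gas phase for the 4-pyridyl member, 23.9 kcal/mol, is lower than that for the isopropoxy member, 29.6 kcal/mol. As for the size of the gap, the blind forecast of 3.0 kcal/mol for the gap by which the 4-pyridyl member would lie below the other, both barriers taken in electronic energy above the reactant at its lowest located minimum at ωB97M-V/def2-TZVP//B3LYP-D3(BJ)/def2-SVP in the gas phase, came out 2.7 kcal/mol too small. The barrier in electronic energy above the reactant at its lowest located minimum at ωB97M-V/def2-TZVP//B3LYP-D3(BJ)/def2-SVP in the gas phase of the isopropoxy member lies 5.7 kcal/mol above that of the 4-pyridyl member. Where the step ends belongs beside this: the reaction energy in electronic energy between the reactant and the product, each at its lowest located minimum at ωB97M-V/def2-TZVP//B3LYP-D3(BJ)/def2-SVP in the gas phase for the 4-pyridyl member, -37.2 kcal/mol, and that for the isopropoxy member, -38.2 kcal/mol, are about the same.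

Now the transition states. The charges are IAO charges and the bond orders are of Wiberg's kind, in the IAO basis, at B3LYP-D3(BJ)/def2-SVP. The transition state is early in both members. The bond that forms is the one to ask about now, given the group next to its end at C6. C8-C6 at the transition state of the 4-pyridyl member, 2.33 Å, is shorter than that bond at the transition state of the isopropoxy member, 2.54 Å. Then the breaking bond: O2-C9 at the transition state of the isopropoxy member, 1.85 Å, is longer than that bond at the transition state of the 4-pyridyl member, 1.77 Å. Within one member the two can be set against each other: at the transition state of the isopropoxy member, C8-C6 is less advanced than O2-C9.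

The charges at the two ends of the new bond come now. The charge on C8 at the transition state of the 4-pyridyl member, -0.35 e, and that at the transition state of the isopropoxy member, -0.36 e, are about the same. At the other end, the charge on C6 at the transition state of the isopropoxy member, -0.27 e, is more negative than that at the transition state of the 4-pyridyl member, -0.22 e. Then C9, at the breaking end: the charge on C9 at the transition state of the isopropoxy member, -0.16 e, is more negative than that at the transition state of the 4-pyridyl member, -0.09 e.

Which charge goes with the barrier here?

In this pair the lower barrier in electronic energy above the reactant at its lowest located minimum at ωB97M-V/def2-TZVP//B3LYP-D3(BJ)/def2-SVP in the gas phase goes with the less negative charge on C9 at the transition state.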